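`C[CH:3]=[C:4]=O.c1csc([CH:9]=[O:6])c1>>C[C@@H:3]1[C:4](=O)[O:6][C@H:9]1c1cccs1`

`O=[C:4]=[CH:3]F.c1csc([CH:9]=[O:6])c1>>O=[C:4]1[C@H:3](F)[C@@H:9](c2cccs2)[O:6]1`

Read from left to right, both reactions drawn here are of one class: each is a [2+2] cycloaddition of a ketene with a carbonyl compound to a beta-lactone.

The single change between the two structures is the group on C3: a methyl group in the methyl member, a fluorine atom in the fluoro member. That makes the ketene methylketene in one and fluoroketene in the other. In each ketene, C3 carries its group and one hydrogen and is double-bonded to C4, the central carbon, which is also double-bonded to the ketene oxygen. The partner is identical in both members: an aldehyde on a thiophene ring, with C9 as the aldehyde carbon, O6 as its oxygen, and C9 attached to the ring carbon next to sulfur. For both reactions, two bonds form: C3-C9 and C4-O6. Nothing breaks as drawn, but C3-C4 drops to a single bond and C9-O6 drops to a single bond. So the varied group sits directly on an atom that gains a bond. Each product has a four-membered lactone ring. In that ring, C4 keeps its exocyclic carbonyl oxygen, C3 still bears the methyl group or fluorine atom, and C9 bears the intact thiophene ring.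

No structure is optimised anew for either level: the geometries are those of B3LYP-D3(BJ)/def2-SVP; two barriers that lie 1.0 kcal/mol or less apart count as too close to call; the two barriers have one kind of zero: the separated molecules; every barrier below is an electronic energy in the gas phase.

For the methyl member the barrier at B3LYP/def2-SVP is 19.4 kcal/mol, for the fluoro member it is 7.8 kcal/mol: the two lie 11.6 kcal/mol apart, and the fluoro member has the lower barrier.

The barriers at B3LYP-D3(BJ)/def2-SVP are 15.1 kcal/mol for the methyl member and 3.9 kcal/mol for the fluoro member: the two lie 11.2 kcal/mol apart, and the fluoro member has the lower barrier.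

The change from B3LYP/def2-SVP to B3LYP-D3(BJ)/def2-SVP moves the methyl member's barrier by -4.3 kcal/mol and the fluoro member's by -3.9 kcal/mol; the gap, the fluoro member's barrier less the methyl member's, goes from -11.6 kcal/mol to -11.2 kcal/mol: a move of 0.4 kcal/mol.

Across 461 counted pairs of 357 reactions in this class, a barrier's move has a median size of 5.6 kcal/mol, a gap's move one of 0.7 kcal/mol, and eight of ten gaps move by no more than 1.4 kcal/mol; where the gap is called at B3LYP/def2-SVP, in 356 pairs, the order holds at B3LYP-D3(BJ)/def2-SVP in 318, turns in 1 and is too close to call in 37; this pair is one of those counted.

Turning to a further pair of the class, the gap at B3LYP-D3(BJ)/def2-SVP is estimated as the gap at B3LYP/def2-SVP, plus or minus 1.4 kcal/mol in eight cases of ten; the barriers themselves move at least twice as far: 5.6 kcal/mol in the median against 0.7 kcal/mol; what is counted is how the change of level carries through a pair, not the error of either level.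

Worked on this pair: a move of 0.4 kcal/mol, within the 1.4 kcal/mol that eight of ten keep; the pair's order holds: the fluoro member has the lower barrier at B3LYP/def2-SVP and at B3LYP-D3(BJ)/def2-SVP.

How often such an estimate holds was counted on some computed cases of the class; for further cases it may hold less often.

Outside that comparison, on the same geometries, the more reliable ωB97M-V/def2-TZVP gives barriers of 22.6 kcal/mol for the methyl member and 9.9 kcal/mol for the fluoro member.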